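Which of the two possible ring closures of `COC(=O)N=[N+]=[N-]` with `C#Cc1ccc(Cl)cc1` has the lower barrier, and what separates the two transition states?

Begin with the groups as drawn. In `COC(=O)[N:4]=[N+:9]=[N-:1]` the ester group sits on N4, N9 stands in the middle of the three-nitrogen chain, and N1 is the other end of that chain, with no substituent. In `Clc1ccc([C:5]#[CH:3])cc1` the chlorophenyl ring sits on C5, while C3 is the end of the triple bond and carries the hydrogen. Each partner offers two reacting ends, one substituted and one not, and these ends can pair up in two ways.

The substituted carbon at substituted nitrogen path joins the two substituted ends: `COC(=O)[N:4]=[N+:9]=[N-:1].Clc1ccc([C:5]#[CH:3])cc1>>COC(=O)[n:4]1[n:9][n:1][cH:3][c:5]1-c1ccc(Cl)cc1`. Here N4-C5 forms and N1-C3 forms, and the chlorophenyl ring ends up on the carbon bonded to the nitrogen with the ester group, in `COC(=O)n1nncc1-c1ccc(Cl)cc1`. The substituted carbon at terminal nitrogen path crosses the pairing: `COC(=O)[N:4]=[N+:9]=[N-:1].Clc1ccc([C:5]#[CH:3])cc1>>COC(=O)[n:4]1[n:9][n:1][c:5](-c2ccc(Cl)cc2)[cH:3]1`. Here N4-C3 forms and N1-C5 forms, and the chlorophenyl ring ends up on the carbon bonded to N1, in `COC(=O)n1cc(-c2ccc(Cl)cc2)nn1`. Both products hold the same atoms and differ only in which carbon meets which nitrogen.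

Three questions stay open. How far has each new bond come at each transition state? How high is each barrier, counted from the same separated molecules? And what, in the geometries, separates the two saddle points? For the geometries, lengths and bond orders are the measures, and by bond order is meant the Wiberg bond order in the IAO basis, at B3LYP-D3(BJ)/def2-SVP.

Take the pairing of N4 with C5 and N1 with C3. Its saddle point shows lengths of 2.30 Å for N4-C5 and 2.05 Å for N1-C3 at the transition state of the substituted carbon at substituted nitrogen path. In bond order, N4-C5 has covered 18% of the way to its product bond order, and N1-C3 has covered 28% of the way to its product bond order.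

Now the crossed pairing, N4 with C3 and N1 with C5. Here the optimised structure has lengths of 2.16 Å for N4-C3 and 2.25 Å for N1-C5 at the transition state of the substituted carbon at terminal nitrogen path. In bond order, N4-C3 has covered 23% of the way to its product bond order, and N1-C5 has covered 22% of the way to its product bond order.

Both saddle points now stand as structures, and the question of height comes next. What follows is electronic energy at ωB97M-V/def2-TZVP on geometries from B3LYP-D3(BJ)/def2-SVP in the gas phase, with each barrier counted from the separated molecules, wherever nothing else is named. Set side by side, from the substituted carbon at substituted nitrogen path to the substituted carbon at terminal nitrogen path the barrier in electronic energy above the separated molecules at ωB97M-V/def2-TZVP//B3LYP-D3(BJ)/def2-SVP in the gas phase goes up by 1.4 kcal/mol, from 21.0 kcal/mol to 22.4 kcal/mol. On this comparison, the substituted carbon at substituted nitrogen path is favoured over the substituted carbon at terminal nitrogen path, of the paths computed.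

What separates the two transition states? Position along the path comes first: the transition state is early in both paths. Then comes the balance between the two new bonds within each structure. N1-C3 at the transition state of the substituted carbon at substituted nitrogen path, 2.05 Å, is shorter than N4-C5, 2.30 Å. On the other path, N4-C3 at the transition state of the substituted carbon at terminal nitrogen path, 2.16 Å, is shorter than N1-C5, 2.25 Å. The bond orders of that second structure bring one further fact: at the transition state of the substituted carbon at terminal nitrogen path, N4-C3 and N1-C5 are about equally far along.

How do the two products stand against each other? The reaction energy in electronic energy between the separate, relaxed molecules of the two sides at ωB97M-V/def2-TZVP//B3LYP-D3(BJ)/def2-SVP in the gas phase on the substituted carbon at terminal nitrogen path, -67.8 kcal/mol, is lower than that on the substituted carbon at substituted nitrogen path, -63.0 kcal/mol.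

And how does the method used for the geometries place the two barriers? The barrier in electronic energy above the separated molecules at B3LYP-D3(BJ)/def2-SVP in the gas phase on the substituted carbon at substituted nitrogen path, 13.5 kcal/mol, is lower than that on the substituted carbon at terminal nitrogen path, 15.8 kcal/mol.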